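Start with what you can read off the drawing: `C[CH2:4][OH:5].Clc1ccc([N:3]=[CH2:9])cc1>>C[CH:4]=[O:5].Clc1ccc([NH:3][CH3:9])cc1`. What sits on the reacting atoms? On the alcohol, C4 carries a methyl group, H4 and O5, and O5 carries H5. On the imine, C9 is a methylene end, double-bonded to N3, and N3 carries a benzene ring with a chlorine opposite the nitrogen.

What has to change? Compare the two sides atom by atom. H4-C4 breaks and H4-C9 forms. O5-H5 breaks and H5-N3 forms. That makes two bonds forming and two breaking. C4-O5 rises to a double bond, and C9-N3 drops to a single bond. The step drawn here, read from left to right, is an uncatalysed transfer of two hydrogens from an alcohol to an imine.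

Two questions are now open for you. How high is the saddle point of this step? And how far does that number differ from one level to another? The saddle point and the minima on both sides were optimised at B3LYP-D3(BJ)/def2-SVP, and every other level you meet today is a single point on those structures. The level here is B3LYP-D3(BJ)/def2-SVP in the gas phase and the kind of energy electronic energy, save where another is named; a barrier is measured from the separated molecules.

So, how high is it? Your starting figure is a barrier of 15.9 kcal/mol above the separated molecules, in electronic energy at B3LYP-D3(BJ)/def2-SVP in the gas phase. Keep those structures, and the calculation has a barrier of 24.0 kcal/mol above the separated molecules, in electronic energy at B3LYP/6-31G(d)//B3LYP-D3(BJ)/def2-SVP in the gas phase. The next single point comes out as a barrier of 24.2 kcal/mol above the separated molecules, in electronic energy at M06-2X/6-31G(d)//B3LYP-D3(BJ)/def2-SVP in the gas phase. After it stands a barrier of 27.1 kcal/mol above the separated molecules, in electronic energy at M06-2X/def2-TZVP//B3LYP-D3(BJ)/def2-SVP in the gas phase. The remaining one gives a barrier of 25.1 kcal/mol above the separated molecules, in electronic energy at ωB97X-D/6-311+G(d,p)//B3LYP-D3(BJ)/def2-SVP in the gas phase.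

What about the two ends of the step? Here you begin with a -14.7 kcal/mol reaction energy between the separate, relaxed molecules of the two sides, in electronic energy at B3LYP-D3(BJ)/def2-SVP in the gas phase. The single points supply a -13.5 kcal/mol reaction energy between the separate, relaxed molecules of the two sides, in electronic energy at B3LYP/6-31G(d)//B3LYP-D3(BJ)/def2-SVP in the gas phase and a -12.7 kcal/mol reaction energy between the separate, relaxed molecules of the two sides, in electronic energy at M06-2X/6-31G(d)//B3LYP-D3(BJ)/def2-SVP in the gas phase. Beside these, write down a -11.1 kcal/mol reaction energy between the separate, relaxed molecules of the two sides, in electronic energy at M06-2X/def2-TZVP//B3LYP-D3(BJ)/def2-SVP in the gas phase and a -13.2 kcal/mol reaction energy between the separate, relaxed molecules of the two sides, in electronic energy at ωB97X-D/6-311+G(d,p)//B3LYP-D3(BJ)/def2-SVP in the gas phase.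

Now return to the barrier, and set each single point against your starting figure, taking the levels in the same order as before. What is the gap in each case? Going from B3LYP-D3(BJ)/def2-SVP to B3LYP/6-31G(d)//B3LYP-D3(BJ)/def2-SVP, in electronic energy in the gas phase, raises the barrier, counted from the separated molecules, by 8.1 kcal/mol. Next, going from B3LYP-D3(BJ)/def2-SVP to M06-2X/6-31G(d)//B3LYP-D3(BJ)/def2-SVP, in electronic energy in the gas phase, raises the barrier, counted from the separated molecules, by 8.3 kcal/mol. Then, going from B3LYP-D3(BJ)/def2-SVP to M06-2X/def2-TZVP//B3LYP-D3(BJ)/def2-SVP, in electronic energy in the gas phase, raises the barrier, counted from the separated molecules, by 11.2 kcal/mol. Finally, going from B3LYP-D3(BJ)/def2-SVP to ωB97X-D/6-311+G(d,p)//B3LYP-D3(BJ)/def2-SVP, in electronic energy in the gas phase, raises the barrier, counted from the separated molecules, by 9.2 kcal/mol.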